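In `C[N+:9](C)([O-:2])[CH2:6][CH2:8]C(=O)C(F)(F)F>>C[N:9](C)[OH:2].O=C(C(F)(F)F)[CH:8]=[CH2:6]`, the bond H8-O2 has to be made and the bonds C8-H8 and C6-N9 have to be broken: what is this step, and how high is its barrier?

As drawn, from left to right, this step is a Cope elimination. The one reactant, `C[N+:9](C)([O-:2])[CH2:6][CH2:8]C(=O)C(F)(F)F`, is an amine oxide with a chain of two carbons on its nitrogen. N9 carries the formal positive charge and is bonded to two methyl groups, O2 and C6. O2 carries the formal negative charge and is bonded to N9 alone. C6 is a methylene group joined to C8. C8 is a second methylene group, with H8 as one of its two hydrogens, and it also bears a carbonyl carbon, which in turn bears a trifluoromethyl group. Two molecules come out of the step. One product, `C[N:9](C)[OH:2]`, holds the new bond O2-H8: O2 is now a hydroxyl oxygen on a neutral N9. The other product is `[CH2:6]=[CH:8]C(=O)C(F)(F)F`. In it C8-C6 rises to a double bond, with C6 as a methylene end and one hydrogen on C8.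

Barriers from the reactant at its lowest located minimum, in electronic energy, in the gas phase, on geometries optimised at B3LYP-D3(BJ)/def2-SVP. At M06-2X/def2-TZVP this step's barrier is 11.1 kcal/mol, at ωB97M-V/def2-TZVP 11.8 kcal/mol: a move by +0.7 kcal/mol. Over 58 steps of the class, computed alike, that change has a median of -0.7 kcal/mol; its middle eight tenths run from -1.0 kcal/mol to 0.0 kcal/mol: this step lies over the upper end of that span. The rule to carry over to a next step of this class computed alike: barrier at M06-2X/def2-TZVP plus the class's median gives the barrier at ωB97M-V/def2-TZVP, within 0.7 kcal/mol for eight of ten or more of the steps counted. This step's own two misses: 0.7 kcal/mol with nothing added, 1.4 kcal/mol with the median added (10.4 kcal/mol against 11.8 kcal/mol); the second is outside the allowance; for this one step adding the median widens the miss. This step is itself among the 58 steps counted.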